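Let us start with what is drawn on the board. One partner is `F[C:9]([CH:3]=[CH2:8])=[CH2:5]`, a chain of four carbons, C8, C3, C9 and C5, with a fluorine on the inner carbon C9. The other is `C[C:6]1=[CH:1]CCC1=O`, a five-membered ring holding a carbonyl group. In it C6 bears a methyl group and is bonded to the carbonyl carbon, and C1 bears a hydrogen. The product is `C[C@:6]12C(=O)CC[C@H:1]1[CH2:5][C:9](F)=[CH:3][CH2:8]2`. To get there, C8-C6 forms and C5-C1 forms. C3-C9 rises to a double bond. C8-C3 drops to a single bond, C9-C5 drops to a single bond, and C6-C1 drops to a single bond. At the exo transition state the reacting atoms form a ring of six atoms.

How high is the climb? The forecaster reasoned that the carbonyl group would speed the addition. It reasoned that the methyl group on C6 would work against this, since C8 has to reach a carbon that is becoming fully substituted. The fluorine was expected to matter only weakly, and the turn of the chain into its reactive shape was expected to cost a small amount. The forecaster thought the exo arrangement would add something on top of an ordinary value. For the reaction energy, the forecaster argued that trading two pi bonds for two sigma bonds should release a lot, and that the fused rings and the quaternary carbon would trim the gain slightly.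

Before any energy goes on the board we fix our convention: barriers are counted from the separated molecules; unless something else is named they are given in electronic energy, in the gas phase, at ωB97M-V/def2-TZVP//B3LYP-D3(BJ)/def2-SVP. For this saddle point we then write down a barrier in electronic energy above the separated molecules at ωB97M-V/def2-TZVP//B3LYP-D3(BJ)/def2-SVP in the gas phase that comes to 23.6 kcal/mol. The blind forecast of 24.0 kcal/mol for the barrier in electronic energy above the separated molecules at ωB97M-V/def2-TZVP//B3LYP-D3(BJ)/def2-SVP in the gas phase lies 0.4 kcal/mol over the calculated value and counts as a hit. On the other side of the hill we have the product: the blind forecast of -36.0 kcal/mol for the reaction energy in electronic energy between the separate, relaxed molecules of the two sides at ωB97M-V/def2-TZVP//B3LYP-D3(BJ)/def2-SVP in the gas phase lies 4.2 kcal/mol over the calculated value.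

Now we move the starting point of the count. The two partners form a complex, and from it the same saddle point has a barrier in electronic energy above the complex of the two partners at ωB97M-V/def2-TZVP//B3LYP-D3(BJ)/def2-SVP in the gas phase that comes to 25.7 kcal/mol. At the level of the geometry itself, counted from the complex of the two partners the barrier in electronic energy at B3LYP-D3(BJ)/def2-SVP in the gas phase is 3.4 kcal/mol higher than counted from the separated molecules. The depth of the complex is no sharp number here: in a double-zeta basis close partners borrow each other's basis functions, and that lowers both the complex and the transition state by a few kcal/mol against the separated molecules.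

Finally we keep the geometries and change the level: on the geometries optimised at B3LYP-D3(BJ)/def2-SVP, the saddle point's and those of the minima on both sides, the barrier in electronic energy above the separated molecules in the gas phase comes to 17.0 kcal/mol at B3LYP-D3(BJ)/def2-SVP, 22.9 kcal/mol at M06-2X/def2-TZVP, 15.3 kcal/mol at PBE0-D3(BJ)/def2-SVP, 18.0 kcal/mol at PBE0-D3(BJ)/def2-TZVP and 23.6 kcal/mol at ωB97M-V/def2-TZVP. Against the geometry's own level, in electronic energy in the gas phase, the change from B3LYP-D3(BJ)/def2-SVP to M06-2X/def2-TZVP//B3LYP-D3(BJ)/def2-SVP raises the barrier, counted from the separated molecules, by 5.9 kcal/mol. With the second functional, in electronic energy in the gas phase, the change from B3LYP-D3(BJ)/def2-SVP to PBE0-D3(BJ)/def2-SVP//B3LYP-D3(BJ)/def2-SVP lowers the barrier, counted from the separated molecules, by 1.7 kcal/mol. And for that functional in the other basis, in electronic energy in the gas phase, the change from B3LYP-D3(BJ)/def2-SVP to PBE0-D3(BJ)/def2-TZVP//B3LYP-D3(BJ)/def2-SVP moves the barrier, counted from the separated molecules, by 1.0 kcal/mol, which counts as about the same.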